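`C[N:6]([N:5]=O)[CH2:1][CH3:8]`

Three groups sit on the amine nitrogen N6 of the nitrosamine `C[N:6]([N:5]=O)[CH2:1][CH3:8]`: a methyl group, the nitroso group through its nitrogen N5, and an ethyl group through its methylene carbon C1. C1 bears two hydrogens and the terminal methyl carbon C8, which carries three hydrogens. N5 is bonded to N6 and, by a double bond, to its oxygen. The step is drawn as `C[N:6]([N:5]=O)[CH2:1][CH3:8]>>C[N:6]=[CH2:1].O=[N:5][CH3:8]`. Its class: steps of two public data sets, computed anew, in which bonds between the same elements form, break and change their order in the same pattern.

The reactant is one neutral molecule with no ring, and the step cuts it into two neutral molecules. Two bonds break and one forms. The C1-C8 bond breaks, which detaches the terminal methyl group from the methylene carbon. The N6-N5 bond breaks, which separates the nitroso group from the amine nitrogen. The new C8-N5 bond joins that methyl group to the nitroso nitrogen, and C1-N6 rises to a double bond. At the saddle point the reacting atoms C1, N6, N5 and C8 form a ring of four atoms. As drawn, no hydrogen changes its place, and the methyl group on N6 and the nitrogen-oxygen double bond stand alike on both sides. One product, `[CH2:1]=[N:6]C`, is an imine with a methylene end at C1. The other, `[CH3:8][N:5]=O`, is nitrosomethane, in which N5 bears the methyl group C8.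

Geometries from B3LYP-D3(BJ)/def2-SVP; on them electronic energies in the gas phase, barriers from the minimum at the reactant end of the path. At B3LYP/def2-SVP this step's barrier is 84.0 kcal/mol, at B3LYP-D3(BJ)/def2-SVP 83.3 kcal/mol: a move by -0.7 kcal/mol. Its class, 48 steps computed alike, has a median of -0.7 kcal/mol for that change, with eight of ten from -1.4 kcal/mol to 0.0 kcal/mol: this step lies inside that span. For a next step of this class computed alike: add the class's median to the barrier at B3LYP/def2-SVP and allow for 0.7 kcal/mol: in eight of ten or more of these steps the sum lay that near the barrier at B3LYP-D3(BJ)/def2-SVP. For this step too the sum came within the allowance: 83.3 kcal/mol, 0.0 kcal/mol from its barrier at B3LYP-D3(BJ)/def2-SVP; taken as it is, the barrier at B3LYP/def2-SVP misses that at B3LYP-D3(BJ)/def2-SVP by 0.7 kcal/mol; this step is itself among the 48 steps counted.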